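You asked me this: how high is the barrier in `CC(=O)/[CH:6]=[CH:2]/[CH:9]=[CH:4]/COC[CH:8]=[CH2:3]>>CC(=O)[C@@H:6]1[CH2:3][C@H:8]2COC[C@@H:4]2[CH:9]=[CH:2]1`, and what does its transition state look like?

On seeing these structures the forecaster thought that the short tether would strongly restrict how the two reacting parts could meet. The step drawn here, read from left to right, is an intramolecular Diels-Alder reaction.

Let us take the drawing slowly, atom by atom. The open chain carries an acetyl group on C6. Along the chain come the double bond C2-C6, then the single bond C9-C2, then the double bond C4-C9. From C4 an arm of three atom positions, a methylene, the ether oxygen and a second methylene, runs to C8, and C8 and C3 are the two carbons of the terminal alkene.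

Now compare the two sides of the arrow. Two bonds form, C4-C8 and C6-C3, and each joins an end of the four-carbon stretch to an end of the alkene. C9-C2 rises to a double bond. C4-C9, C2-C6 and C8-C3 each drop to a single bond. The new carbocycle runs C6, C2, C9, C4, C8, C3 and back to C6. The ether oxygen stays outside that ring and sits in the other one, with the two methylene carbons, C4 and C8. The product therefore has a five-membered ring and a six-membered ring sharing one bond.

What could somebody say from the structures alone? The forecaster reasoned that the acetyl group would make the diene electron-poor. It assumed that the allyl ether partner would be essentially unactivated. The forecaster judged that the two partners would match only weakly, and it thought that the reaction would rely on the entropic advantage of the tether. It concluded that the barrier should be typical of a tethered but weakly activated reaction, somewhat above a strongly polarized case.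

The same reader then turned to the two new bonds. The forecaster reasoned that C4-C8 would be held in place by the short tether, and it expected the closing of the oxygen-containing ring to push that bond ahead of its partner. The forecaster pictured C6-C3 as joining the acetyl-bearing end to the free methylene, and it expected that bond to form more loosely.

Finally came the overall look of the transition state. The forecaster pictured both bonds as still beyond bonding distance but clearly engaged, and it pictured the diene as only partly flattened. It concluded that the transition state would sit centrally along the path.

Now let us go to the calculation, one item at a time. Energies are given in free energy (low modes after Grimme, 1 M) at ωB97M-V/def2-TZVP//B3LYP-D3(BJ)/def2-SVP in the gas phase and a barrier is counted from the minimum at the reactant end of the path, unless something else is named. The transition state located here is trans: the two rings meet at a reacting carbon-carbon bond, and the two atoms on its carbons that lie in neither ring stand on opposite sides of that bond. It is also s-cis: the oxygen of the carbonyl group on C6 lies on the same side of its bond to C6 as the double bond C2-C6.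

Start with the height of the climb. The calculation gives a 24.1 kcal/mol barrier above the minimum at the reactant end of the path, in free energy (low modes after Grimme, 1 M) at ωB97M-V/def2-TZVP//B3LYP-D3(BJ)/def2-SVP in the gas phase. The blind forecast of 27.0 kcal/mol for the barrier in free energy (low modes after Grimme, 1 M) above the minimum at the reactant end of the path at ωB97M-V/def2-TZVP//B3LYP-D3(BJ)/def2-SVP in the gas phase turned out 2.9 kcal/mol too high.

For the step as a whole, the computed result is a reaction energy that comes to -28.6 kcal/mol between the minima at the two ends of the path, in free energy (low modes after Grimme, 1 M) at ωB97M-V/def2-TZVP//B3LYP-D3(BJ)/def2-SVP in the gas phase.

Next, take the geometry of the new bonds, one at a time. The optimised saddle point has C4-C8 measuring 2.13 Å at the transition state. The forecast of 2.18 Å for C4-C8 turned out 0.05 Å too long, which counts as a hit.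

The partner bond in that structure shows C6-C3 measuring 2.35 Å. The forecast of 2.28 Å for C6-C3 turned out 0.07 Å too short, which counts as a hit.

For scale, the finished ring has C4-C8 measuring 1.54 Å at the product end of the path and C6-C3 measuring 1.57 Å.

That leaves the look of the transition state. By bond order is meant the Wiberg bond order in the IAO basis, by charge the IAO charge, at B3LYP-D3(BJ)/def2-SVP. The two new bonds stand at a bond order of 0.39 for C4-C8 at the transition state and a bond order of 0.33 for C6-C3. Within the old chain, the calculation shows a bond order of 1.42 for C9-C2, a bond order of 1.42 for C4-C9 and a bond order of 1.44 for C2-C6. The alkene contributes a bond order of 1.50 for C8-C3.

Now set these against the two ends of the path. Here, C4-C8 has made 40% of its change in bond order, and C6-C3 has made 34% of its change in bond order. On average the two forming bonds stand at 37% of their change in bond order. The blind forecast that the transition state would be central does not hold: the transition state is early.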